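Two bonds change in `C1N(CCC(C1)Oc1ccc(cn1)-c1c[n:1][nH]c(=O)c1)C1CCC1.[CH3:8][Cl:2]>>C1CN(CCC1Oc1ncc(cc1)-c1c[n+:1]([nH]c(=O)c1)[CH3:8])C1CCC1.[Cl-:2]`: N1-C8 forms and C8-Cl2 breaks. The substrate holds a six-membered ring with a carbonyl group and two adjacent nitrogens. N1 is the one of these that bears no hydrogen. In the product N1 carries the methyl group and a formal positive charge, and the chlorine appears as chloride. The pyridine ring, the ether oxygen, the piperidine ring and the cyclobutyl group are drawn alike on both sides.

What happens here is a displacement of halide from an alkyl halide by the ring nitrogen of a pyridine-type heteroarene.

One saddle point stands behind this step, and its barrier can be quoted as several different numbers. How high is it in bare electronic energy? How far does the number move with the kind of energy, and how far with the zero of the count?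

For what comes next, barriers count from the isolated molecules, as gas-phase electronic energy, except where stated. The neural network potential OrbMol v2 yielded the geometries and energies. The calculation gives a 41.1 kcal/mol barrier in electronic energy above the isolated molecules. The path was followed from one starting conformer.

Beyond the bare electronic energy, the next kind on hand here is free energy. The treatment of low modes after Grimme gives each vibration an entropy between that of a harmonic oscillator and that of a free rotor, closer to the rotor the softer the vibration, while zero-point energy and enthalpy stay harmonic. Free energy (298 K and 1 atm, low modes treated after Grimme) in place of electronic energy lifts the barrier counted from the separate molecules by 11.6 kcal/mol. The step then carries a 52.7 kcal/mol barrier in free energy above the separate molecules.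

Two molecules offer a second zero for the count. The same saddle point stands at a 42.6 kcal/mol barrier in electronic energy above the partners' complex. Counting from the two partners' complex instead of the separate molecules puts 1.5 kcal/mol on the electronic barrier. In free energy the same saddle point stands at a 45.1 kcal/mol barrier in free energy above the complex of the two partners. The potential stands in for ωB97M-V with def2-TZVPD.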